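`CS(=O)(=O)[C:3]([CH:7]=[CH2:4])=[CH2:2].c1coc([CH:9]=[O:5])n1`

The ring to hold in mind is the one the reacting atoms form at the saddle point, six atoms in all: C2, C3, C7, C4, O5 and C9, in `CS(=O)(=O)[C:3]([CH:7]=[CH2:4])=[CH2:2].c1coc([CH:9]=[O:5])n1>>CS(=O)(=O)[C:3]1=[CH:7][CH2:4][O:5][C@H:9](c2ncco2)[CH2:2]1`. In the open chain C2, C3, C7, C4, the atoms C2 and C4 are the two methylene ends, and C3 carries the methylsulfonyl group. The other molecule is an aldehyde, with C9 double-bonded to O5 and attached to a five-membered ring holding oxygen and nitrogen. Reading across the arrow, C2-C9 forms and C4-O5 forms. C3-C7 rises to a double bond, while C2-C3, C7-C4 and C9-O5 each drop to a single bond. The product is a six-membered ring with O5 in it, the sulfonyl group on C3 and the five-membered ring on C9. The step drawn here, read from left to right, is a hetero-Diels-Alder reaction of a diene with a heterodienophile. The saddle point is endo.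

Note to self: the saddle point and the minima on both sides were optimised at B3LYP-D3(BJ)/def2-SVP, and each other level here is a single point on those geometries. What happens to the barrier at each of the other levels? Which way does each differ from the geometry's own level, and by how much? How high is the saddle point at each, and what does each give for the whole step? For these notes, unless something else is named, an energy here is an electronic energy at B3LYP-D3(BJ)/def2-SVP in the gas phase and a barrier is counted from the separated molecules.

I write the shifts ahead of the barriers themselves. With B3LYP-D3(BJ)/def2-SVP as the reference, M06-2X/6-311+G(d,p)//B3LYP-D3(BJ)/def2-SVP gives a barrier, counted from the separated molecules, that is 4.8 kcal/mol higher, in electronic energy in the gas phase. Next in the row, with B3LYP-D3(BJ)/def2-SVP as the reference, PBE0-D3(BJ)/def2-TZVP//B3LYP-D3(BJ)/def2-SVP gives a barrier, counted from the separated molecules, that is 2.9 kcal/mol higher, in electronic energy in the gas phase. The last two levels share one functional and differ in basis set. Taking the basis sets in turn, with B3LYP-D3(BJ)/def2-SVP as the reference, ωB97X-D/6-311+G(d,p)//B3LYP-D3(BJ)/def2-SVP gives a barrier, counted from the separated molecules, that is 7.9 kcal/mol higher, in electronic energy in the gas phase. And for the remaining one, with B3LYP-D3(BJ)/def2-SVP as the reference, ωB97X-D/def2-TZVP//B3LYP-D3(BJ)/def2-SVP gives a barrier, counted from the separated molecules, that is 9.7 kcal/mol higher, in electronic energy in the gas phase.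

So how high does the saddle point stand above the two separated molecules? On the geometries optimised at B3LYP-D3(BJ)/def2-SVP, the saddle point's and those of the minima on both sides, the barrier in electronic energy above the separated molecules in the gas phase comes to 14.3 kcal/mol at B3LYP-D3(BJ)/def2-SVP, 19.1 kcal/mol at M06-2X/6-311+G(d,p), 17.2 kcal/mol at PBE0-D3(BJ)/def2-TZVP, 22.2 kcal/mol at ωB97X-D/6-311+G(d,p) and 24.0 kcal/mol at ωB97X-D/def2-TZVP.

Now the energy of the whole step, from `C=CC(=C)S(C)(=O)=O` and `O=Cc1ncco1` to `CS(=O)(=O)C1=CCO[C@H](c2ncco2)C1`. The step comes out with a -31.2 kcal/mol reaction energy in electronic energy between the separate, relaxed molecules of the two sides at B3LYP-D3(BJ)/def2-SVP in the gas phase. Next stands a -34.3 kcal/mol reaction energy in electronic energy between the separate, relaxed molecules of the two sides at M06-2X/6-311+G(d,p)//B3LYP-D3(BJ)/def2-SVP in the gas phase. The single point after that brings a -35.0 kcal/mol reaction energy in electronic energy between the separate, relaxed molecules of the two sides at PBE0-D3(BJ)/def2-TZVP//B3LYP-D3(BJ)/def2-SVP in the gas phase. Of the pair sharing one functional, one level gives a -32.7 kcal/mol reaction energy in electronic energy between the separate, relaxed molecules of the two sides at ωB97X-D/6-311+G(d,p)//B3LYP-D3(BJ)/def2-SVP in the gas phase. The other gives a -31.5 kcal/mol reaction energy in electronic energy between the separate, relaxed molecules of the two sides at ωB97X-D/def2-TZVP//B3LYP-D3(BJ)/def2-SVP in the gas phase.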